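`C1COC([CH2:7][OH:6])O1.C1CC1[CH:4]=[O:9]>>C1COC([CH:7]=[O:6])O1.C1CC1[CH2:4][OH:9]`

`FC(F)[CH2:7][OH:6].C1CC1[CH:4]=[O:9]>>FC(F)[CH:7]=[O:6].C1CC1[CH2:4][OH:9]`

Read from left to right, both reactions drawn here are of one class: each is an uncatalysed transfer of two hydrogens from an alcohol to a carbonyl group.

What stays the same in the 1,3-dioxolan-2-yl member and the difluoromethyl member is the carbonyl partner, cyclopropanecarbaldehyde, whose aldehyde carbon C4 carries the three-membered ring and is double-bonded to O9. The reacting part of the alcohol is also shared: a carbinol carbon C7 that bears H7 and the hydroxyl group made up of O6 and H6. In both reactions the H7-C7 and O6-H6 bonds break, while the H7-C4 and H6-O9 bonds form. C7-O6 rises to a double bond, and C4-O9 drops to a single bond. The one group that is changed stands directly on C7, an atom that gives up its bond to H7. In the 1,3-dioxolan-2-yl member this group is a five-membered ring of three carbons and two oxygens, attached to C7 through the ring carbon between the two oxygens. In the difluoromethyl member it is a single carbon bearing two fluorines and one hydrogen. The 1,3-dioxolan-2-yl member yields the aldehyde `O=CC1OCCO1` and the difluoromethyl member the aldehyde `O=CC(F)F`. Both also yield cyclopropylmethanol, `OCC1CC1`.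

For either member a barrier is the height above the separated molecules; the numbers compared are electronic energies in the gas phase; no lower barrier is named where the two lie within 1.0 kcal/mol; the energies at both levels rest on the geometries optimised at B3LYP-D3(BJ)/def2-SVP. The 1,3-dioxolan-2-yl member comes to a barrier of 23.1 kcal/mol at B3LYP-D3(BJ)/def2-SVP, the difluoromethyl member to one of 26.7 kcal/mol: the two lie 3.6 kcal/mol apart, and the 1,3-dioxolan-2-yl member has the lower barrier. At B3LYP-D3(BJ)/def2-TZVP, the 1,3-dioxolan-2-yl member has a barrier of 28.1 kcal/mol and the difluoromethyl member one of 30.9 kcal/mol: the two lie 2.8 kcal/mol apart, and the 1,3-dioxolan-2-yl member has the lower barrier. Between B3LYP-D3(BJ)/def2-SVP and B3LYP-D3(BJ)/def2-TZVP the two barriers move by +5.0 kcal/mol (the 1,3-dioxolan-2-yl member) and +4.2 kcal/mol (the difluoromethyl member); the gap between the two, counted as the difluoromethyl member's barrier less the 1,3-dioxolan-2-yl member's, changes from +3.6 kcal/mol to +2.8 kcal/mol, by 0.8 kcal/mol. Among 250 counted pairs that 226 reactions of the class form, a barrier's move has a median size of 5.5 kcal/mol, a gap's move one of 0.4 kcal/mol, and eight of ten gaps move by no more than 0.8 kcal/mol; among the 136 pairs with a called gap at B3LYP-D3(BJ)/def2-SVP the order is the same at B3LYP-D3(BJ)/def2-TZVP for 104, the other way round for none and too close to call for 32; this pair is one of those counted. Where a further pair of the class comes in, what the gap is at B3LYP-D3(BJ)/def2-SVP serves as the estimate at B3LYP-D3(BJ)/def2-TZVP, and eight of ten stay within 0.8 kcal/mol of that; a barrier by itself moves by 5.5 kcal/mol in the median, at least twice as far as a gap (0.4 kcal/mol); how true either level is lies outside these numbers. Here the gap moves by 0.8 kcal/mol, which is within the allowance of 0.8 kcal/mol; the 1,3-dioxolan-2-yl member has the lower barrier at B3LYP-D3(BJ)/def2-SVP and at B3LYP-D3(BJ)/def2-TZVP alike: the order holds.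

How often such an estimate holds was counted on some computed cases of the class; for further cases it may hold less often.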